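The acetoxy member: `[CH2:9]=[NH+:4][CH2-:5].CC(=O)O[CH:3]=[CH2:8]>>CC(=O)O[C@H:3]1[CH2:5][NH:4][CH2:9][CH2:8]1`. The methyl member: `[CH2:9]=[NH+:4][CH2-:5].C[CH:3]=[CH2:8]>>C[C@@H:3]1[CH2:5][NH:4][CH2:9][CH2:8]1`.

Taken from left to right as drawn, each of the two reactions is a 1,3-dipolar cycloaddition of an azomethine ylide to an alkene.

Both reactions start from the same azomethine ylide, a chain of C9, N4 and C5 with a positive formal charge on N4 and a negative one on C5. Its partner on the left-hand side is an alkene with the double bond C3-C8. The right-hand side of each reaction holds a single molecule: a saturated five-membered ring of C3, C5, N4, C9 and C8 that bears no formal charge. The ring has two new bonds, C9-C8 and C5-C3. What is gone is the second bond of C9-N4 and of C8-C3, each of which drops to a single bond. The one group that is changed is the substituent on C3: the acetoxy group, joined through its single-bonded oxygen, in the acetoxy member, and the methyl group in the methyl member. On both sides this group stands directly on C3, an atom whose bonds change.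

Right-hand side less left-hand side, taken between the separate, relaxed molecules of the two sides: that is either member's reaction energy; a difference of 1.0 kcal/mol or less is too close to call; above that, the lower reaction energy is the more negative or less positive one; the four reaction energies are electronic energies, computed for the gas phase; the same structures, those optimised at B3LYP-D3(BJ)/def2-SVP, are used at both levels. The reaction energies at B3LYP-D3(BJ)/def2-SVP are -67.7 kcal/mol (the acetoxy member) and -65.7 kcal/mol (the methyl member); the difference comes to 2.0 kcal/mol, and the lower value belongs to the acetoxy member. Taken at ωB97M-V/def2-TZVP, the reaction energy is -75.3 kcal/mol in the acetoxy member's case and -72.0 kcal/mol in the methyl member's; the difference comes to 3.3 kcal/mol, and the lower value belongs to the acetoxy member. Run the methyl member's reaction forwards and the acetoxy member's backwards, on paper: the energy of that exchange is the methyl member's reaction energy less the acetoxy member's. As the level changes, the acetoxy member's reaction energy shifts by -7.6 kcal/mol, the methyl member's by -6.3 kcal/mol; that takes the difference from +2.0 kcal/mol to +3.3 kcal/mol: a change of 1.3 kcal/mol. The count for this class covers 603 pairs built from 487 reactions: the median shift of a reaction energy is 6.5 kcal/mol in size, the median change of a difference 0.8 kcal/mol; eight in ten differences change by 1.4 kcal/mol or less; a lower member is named at B3LYP-D3(BJ)/def2-SVP in 488 pairs; at ωB97M-V/def2-TZVP that member stays lower in 442, gives way in 2, and the call is too close in 44; this pair was itself counted for the class. On a further pair from this class, the difference at ωB97M-V/def2-TZVP can be put equal to the one at B3LYP-D3(BJ)/def2-SVP, a rule that is off by 1.4 kcal/mol or less eight times out of ten; the ranking is kept in 442 of 488 ranked pairs; one reaction energy alone shifts by 6.5 kcal/mol in the median, at least double the 0.8 kcal/mol of a difference; the accuracy of either level is not what these counts test. This pair's own difference changes by 1.3 kcal/mol between the two settings, within the rule's 1.4 kcal/mol; and the acetoxy member keeps the lower reaction energy from B3LYP-D3(BJ)/def2-SVP to ωB97M-V/def2-TZVP.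

How often such an estimate holds was counted on some computed cases of the class; for further cases it may hold less often.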